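In `O=[c:8]1[o:7][c:3](-c2ccccc2)[n:1][n:6]1-c1ccc(Cl)cc1>>O=[C:8]=[O:7].Clc1ccc([N-:6][N+:1]#[C:3]c2ccccc2)cc1`, C3 bears a phenyl group and N6 a para-chlorophenyl group, whose chlorine stands opposite the point of attachment to nitrogen. The reactant is a neutral five-membered ring made of two adjacent nitrogen atoms, one oxygen atom and two carbon atoms, and none of these ring atoms carries hydrogen. C8 lies between O7 and N6 and holds an exocyclic carbonyl oxygen, with a heteroatom on each side of it in the ring. C3 lies between O7 and N1, a double bond joins C3 to N1 in the drawn ring, and N1 is singly bonded to N6. The aryl group on N6 and the phenyl group on C3 each stand directly on one end of a ring bond that breaks. The ring opens at two places: C3-O7 breaks and N6-C8 breaks, giving two molecules. C8 departs with O7 and the carbonyl oxygen as carbon dioxide, in which C8-O7 rises to a double bond. In the second product C3-N1 rises to a triple bond; N1 now bears a formal positive charge and N6 a formal negative charge. As drawn, this reaction is a loss of carbon dioxide from a 1,3,4-oxadiazol-2(3H)-one to a nitrile imine; a card (a summary in numbers, counted over reactions of one class) of that class is counted over 33 such reactions that we have computed ourselves; all of them start from a 1,3,4-oxadiazol-2(3H)-one with a methyl, phenyl or pentafluorophenyl group at position 5 and a carbon-bound group on the nitrogen at position 3. The level is ωB97M-V/def2-TZVP//B3LYP-D3(BJ)/def2-SVP in the gas phase, the energies are electronic, and a barrier counts from the minimum at the reactant end of the path. The barriers on the card centre on a median of 59.2 kcal/mol and, for eight of ten, stay between 57.3 kcal/mol and 60.1 kcal/mol. The card checks itself: one member is left out and estimated by the median of the rest, and so each in turn; the mean miss is 0.9 kcal/mol, and 88% of the members are met within two kcal/mol. Made without this reaction, the estimate is 59.1 kcal/mol. Computed for this reaction itself, the barrier is 60.1 kcal/mol. That lies at the upper edge of the span of the card's middle eight tenths, within 0.1 kcal/mol of that end. 1.0 kcal/mol too low: so the estimate came out, a miss about as large as the card's mean error of 0.9 kcal/mol. At the saddle point, in eight of ten of the card's reactions C3-O7 measures between 2.27 Å and 2.46 Å; the card's estimate is 2.30 Å, the calculated length 2.30 Å; in eight of ten of the card's reactions N6-C8 measures between 1.66 Å and 1.78 Å; the card's estimate is 1.76 Å, the calculated length 1.77 Å.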